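`CN(C)C(=O)C(C)(C)[C:1]#[CH:9].C[S:6][OH:8]`

Two bonds have to be made, C1-H8 and C9-S6, and one has to be broken, O8-H8, in `CN(C)C(=O)C(C)(C)[C:1]#[CH:9].C[S:6][OH:8]>>CN(C)C(=O)C(C)(C)/[CH:1]=[CH:9]/[S@:6](C)=[O:8]`.

As drawn, from left to right, this step is a syn addition of a sulfenic acid to an alkyne over five centres, giving the vinyl sulfoxide.

The left side holds two molecules. The alkyne `[CH:9]#[C:1]C(C)(C)C(=O)N(C)C` ends in C9, which carries one hydrogen, and its inner carbon C1 is joined to a carbon with two methyl groups and the carbonyl carbon of a dimethylamide group. The partner `C[S:6][OH:8]` is the sulfenic acid: S6 carries a methyl group and O8, and O8 carries H8.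

The right side holds one molecule, `CN(C)C(=O)C(C)(C)/[CH:1]=[CH:9]/[S@:6](C)=[O:8]`. C1-H8 is new: C1 carries the former H8, and its other bonds are to C9 and the carbon with the two methyl groups. C9-S6 is new as well, and C9 carries S6 in addition to its own hydrogen. O8-H8 is gone, and O8 is the sulfoxide oxygen, drawn doubly bound to S6 and with no hydrogen on it. C1-C9, triple on the left, is drawn double on the right. Across that double bond the drawing sets S6 trans to the carbon with the two methyl groups, with H8 cis to S6. S6 carries a methyl group, C9 and O8, and is drawn as a stereocentre of one defined configuration.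

Both levels are run on one set of geometries, from B3LYP-D3(BJ)/def2-SVP; reaction energies are differences between the separate, relaxed molecules of the two sides; electronic energies in the gas phase are used throughout. At B3LYP-D3(BJ)/def2-SVP this step's reaction energy is -26.1 kcal/mol; at ωB97M-V/def2-TZVP it is -30.3 kcal/mol: a shift of -4.2 kcal/mol. In this class, with 339 steps counted, the median shift is -4.4 kcal/mol, with eight of ten between -5.1 kcal/mol and -2.8 kcal/mol; this step, one of those counted, lies inside that span. Given a further step of the class, the class's rule gives that step's reaction energy at ωB97M-V/def2-TZVP as the one at B3LYP-D3(BJ)/def2-SVP less 4.4 kcal/mol, allowing 1.6 kcal/mol, as far as that span reaches from the median; it is the shift's spread that the margin measures: how near either level comes to the true value is another matter. For this step the rule yields -26.1 kcal/mol less 4.4 kcal/mol, that is -30.5 kcal/mol, against -30.3 kcal/mol at ωB97M-V/def2-TZVP; the difference, 0.2 kcal/mol, is inside the margin; taken over unchanged, the value at B3LYP-D3(BJ)/def2-SVP would lie 4.2 kcal/mol from the one at ωB97M-V/def2-TZVP.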